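Student: For `CC[C:2](C)=[N+:4]=[N-:1].FC(F)(F)C[C:3]#[CH:7]>>CC[C@:2]1(C)[N:4]=[N:1][C:3](CC(F)(F)F)=[CH:7]1`, how high is the barrier, and how far have the new bonds come at the transition state?

Tutor: Seeing only the structures, the forecaster thought of C2 as a nucleophilic carbon. It reasoned that the two alkyl groups on C2 would raise the highest occupied orbital of the dipole.

As drawn, from left to right, this step is a 1,3-dipolar cycloaddition of a diazo compound to an alkyne.

Partner A is `CC[C:2](C)=[N+:4]=[N-:1]`, which bears N1, C2 and N4, and partner B is `[CH:7]#[C:3]CC(F)(F)F`, which bears C3 and C7.

Start with what the drawing tells you. C2 carries the ethyl and the methyl group, and the trifluoroethyl group stands on C3, while C7 is the end of the alkyne that bears hydrogen. Two bonds form, C2-C7 and N1-C3, so a ring closes. The product carries a five-membered ring.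

Now back to the forecast. The forecaster reasoned that the trifluoromethyl group would lower the empty orbital of the alkyne. It expected C2-C7 to carry the main orbital interaction, and it expected that bond to be the shorter of the two at the transition state. N1-C3 would stand at the longer distance. The forecaster argued that the loss of triple-bond character and of conjugation in the dipole would cost energy, and that this cost would fix the barrier. It judged that both forming bonds would remain distant from their final lengths and that the alkyne would be only slightly bent. It concluded that the transition state would be early, and that this would go with a ring closure that gives off energy.

Student: And what does the calculation say?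

Tutor: Begin at the saddle point, which has a single imaginary frequency of 413i cm-1; the path has a single stage. Look at the two forming bonds there. The optimised structure has C2-C7 measuring 2.24 Å at the transition state. The forecast of 2.25 Å for C2-C7 was 0.01 Å too long, which counts as a hit. Across the other end of the ring-to-be, the same structure has N1-C3 measuring 2.39 Å. For this second contact, the forecast of 2.50 Å for N1-C3 was 0.11 Å too long, which counts as a hit. To see how much ground those lengths leave to cover, compare the product, with C2-C7 measuring 1.50 Å at the product end of the path and N1-C3 measuring 1.44 Å.

Lengths tell only part of the story. For the rest we need bond orders: here bond orders are Wiberg bond orders in the IAO basis and charges are IAO charges, at B3LYP-D3(BJ)/def2-SVP. The structure at the saddle point has a bond order of 0.29 for C2-C7 at the transition state and a bond order of 0.21 for N1-C3. Inside the two partners, the calculation has a bond order of 1.29 for C2-N4, a bond order of 2.59 for C7-C3 and a bond order of 2.28 for N4-N1. Put as progress, C2-C7 has covered 28% of the way to its product bond order, and N1-C3 has covered 19% of the way to its product bond order. The two forming bonds have made 24% of their change in bond order on average. As for the look of the saddle point, the blind forecast that the transition state would be early holds: this is an early transition state.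

Charge moves between the partners on the way there: partner A has given up 0.13 e of charge at the transition state, and partner B has taken up 0.13 e of charge at the transition state.

Now the energies: unless the sentence names something else, read every energy as electronic energy at ωB97M-V/def2-TZVP on geometries from B3LYP-D3(BJ)/def2-SVP in the gas phase and every barrier as measured from the separated molecules. The frontier orbitals can be compared directly: the gap from the HOMO of partner A to the LUMO of partner B at B3LYP-D3(BJ)/def2-SVP, 5.9 eV, is smaller than the gap from the HOMO of partner B to the LUMO of partner A at B3LYP-D3(BJ)/def2-SVP, 6.9 eV. The whole step, from the two molecules to the ring, comes to a reaction energy of -62.0 kcal/mol between the separate, relaxed molecules of the two sides, in electronic energy at ωB97M-V/def2-TZVP//B3LYP-D3(BJ)/def2-SVP in the gas phase.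

The climb itself can be split into the cost of distorting each partner and the interaction between them. The 13.8 kcal/mol of electronic energy to distort partner A, the 8.0 kcal/mol of electronic energy to distort partner B and the electronic interaction energy of -14.4 kcal/mol between them add up to the barrier of 7.4 kcal/mol in electronic energy above the separated molecules at B3LYP-D3(BJ)/def2-SVP in the gas phase. The same saddle point can be priced with other methods. On the geometries optimised at B3LYP-D3(BJ)/def2-SVP, the saddle point's and those of the minima on both sides, the barrier in electronic energy above the separated molecules in the gas phase comes to 7.4 kcal/mol at B3LYP-D3(BJ)/def2-SVP, 9.4 kcal/mol at B3LYP-D3(BJ)/def2-TZVP, 9.2 kcal/mol at M06-2X/6-31G(d), 6.8 kcal/mol at PBE0-D3(BJ)/def2-SVP and 10.3 kcal/mol at ωB97M-V/def2-TZVP. The blind forecast of 17.0 kcal/mol for the barrier in electronic energy above the separated molecules at ωB97M-V/def2-TZVP//B3LYP-D3(BJ)/def2-SVP in the gas phase was 6.7 kcal/mol too high.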